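In `FC(F)(F)[C:3]([O:7][C@H:2](Cc1ccccc1)[CH:5]=[CH2:8])=[NH:6]>>FC(F)(F)[C:3](=[O:7])[NH:6][CH2:8]/[CH:5]=[CH:2]/Cc1ccccc1`, a trifluoromethyl group sits on C3 and a benzyl group on C2, while C2 also carries one hydrogen, C5 one hydrogen, C8 two hydrogens and N6 one hydrogen. The step drawn here, read from left to right, is a [3,3]-sigmatropic rearrangement of an allylic imidate to an amide (the Overman type).

What is the molecule on the left? It is a trifluoroacetimidate of an allylic alcohol. Its reacting atoms form a chain of six: N6 is double-bonded to C3, C3 is single-bonded to O7, O7 to C2 and C2 to C5, and C5 is double-bonded to C8. C2 is a stereocentre, and C5 and C8 make up a vinyl group with C8 as its methylene end.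

What is the molecule on the right? It is a trifluoroacetamide, an isomer of the molecule on the left. C3 is double-bonded to O7 and single-bonded to N6. N6 is bonded to C8, now a methylene group between the nitrogen and C5, and C5 is double-bonded to C2. That double bond is drawn with the E geometry, and C2 is no stereocentre on this side.

Which bonds are new and which are gone? N6-C8 forms, and O7-C2 breaks. C3-O7 rises to a double bond, and N6-C3 drops to a single bond. C2-C5 rises to a double bond, and C5-C8 drops to a single bond.

By reaction energy is meant the difference between the reactant and the product, each at its lowest located minimum; electronic energies in the gas phase are used throughout; both levels are run on one set of geometries, from B3LYP-D3(BJ)/def2-SVP. This step's reaction energy is -16.7 kcal/mol at B3LYP-D3(BJ)/def2-SVP and -14.6 kcal/mol at ωB97M-V/def2-TZVP, a shift of +2.1 kcal/mol. Within the class, over 279 counted steps, the same change of level shifts the reaction energy by +2.6 kcal/mol in the median, by +0.6 kcal/mol to +4.7 kcal/mol in eight of ten; among those counted, this step lies inside that span. For a further step in this class, the estimate of the reaction energy at ωB97M-V/def2-TZVP is the value at B3LYP-D3(BJ)/def2-SVP plus 2.6 kcal/mol, with a margin of 2.1 kcal/mol, as far as that span reaches from the median; that margin is on the change of level alone. This step by the rule: -16.7 kcal/mol plus 2.6 kcal/mol comes to -14.1 kcal/mol; the value computed at ωB97M-V/def2-TZVP is -14.6 kcal/mol; the two values lie 0.5 kcal/mol apart, inside the margin.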